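Student: What happens to the atoms in this step, and how high is its barrier?

Tutor: Begin with the groups on the reacting atoms, as the drawing gives them: `[CH3:6][OH:4].Cc1cccc(/[CH:1]=[N:7]/C)c1>>[CH2:6]=[O:4].Cc1cccc([CH2:1][NH:7]C)c1`. The step drawn here, read from left to right, is an uncatalysed transfer of two hydrogens from an alcohol to an imine.

The alcohol is methanol, `[CH3:6][OH:4]`. Its carbon, C6, bears three hydrogens, one of them named H6, and a single bond to O4. O4 bears the hydroxyl hydrogen, H4, and nothing else. The imine, `C/[N:7]=[CH:1]/c1cccc(C)c1`, has a double bond between C1 and N7. C1 carries one hydrogen of its own and a benzene ring, and that ring has a methyl group in the meta position relative to C1. N7 carries a methyl group and, as drawn, no hydrogen.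

Now compare the two sides of the drawing. On the methanol side, H6-C6 breaks at carbon and O4-H4 breaks at oxygen. On the imine side, H6-C1 forms at carbon and H4-N7 forms at nitrogen. So H6 passes from carbon to carbon, while H4 passes from oxygen to nitrogen. C6-O4 rises to a double bond, and C1-N7 drops to a single bond. The benzene ring and both methyl groups stand outside the list of bonds that change.

Two molecules result. One is formaldehyde, `[CH2:6]=[O:4]`, with two hydrogens on C6 and a bare O4. The other is a secondary amine, `C[NH:7][CH2:1]c1cccc(C)c1`, where C1 now bears two hydrogens and N7 bears a new hydrogen beside its methyl group.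

Gas phase, electronic energies, barriers from the separated molecules; the geometries come from B3LYP-D3(BJ)/def2-SVP. This step's barrier reads 20.9 kcal/mol at B3LYP-D3(BJ)/def2-SVP and 26.0 kcal/mol at B3LYP-D3(BJ)/def2-TZVP, a move by +5.1 kcal/mol. Its class, 62 steps computed alike, has a median of +5.8 kcal/mol for that change, with eight of ten from +5.1 kcal/mol to +6.8 kcal/mol: this step lies at the lower edge of that span. In eight of ten or more of these steps the class's median, added to the barrier at B3LYP-D3(BJ)/def2-SVP, gave the barrier at B3LYP-D3(BJ)/def2-TZVP to within 1.0 kcal/mol: on a next step of the class computed alike allow for that much. On this step itself 20.9 kcal/mol with the median added gives 26.7 kcal/mol, 0.7 kcal/mol from the 26.0 kcal/mol at B3LYP-D3(BJ)/def2-TZVP: within that allowance; without the median added the miss is 5.1 kcal/mol; this step is one of the 62 steps counted.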